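`CC(C)(C)[C:8]1=[CH:9][C@H:2](C)[S:6](=O)(=O)[CH2:3]1`

On the ring of the reactant, C2 carries a methyl group and a hydrogen, C8 carries a tert-butyl group, and C3 is a methylene carbon. The sulfur S6 bears two oxygens and is bonded to both C2 and C3, while C9 stands between C2 and C8 as a ring carbon with one hydrogen. The reaction as drawn is `CC(C)(C)[C:8]1=[CH:9][C@H:2](C)[S:6](=O)(=O)[CH2:3]1>>CC(C)(C)[C:8](/[CH:9]=[CH:2]\C)=[CH2:3].O=[S:6]=O`. The step drawn here, read from left to right, is a cheletropic loss of sulfur dioxide from a 3-sulfolene to a diene. Read from the two sides, C2-S6 and C3-S6 break, so S6 leaves with its two oxygens as `O=S=O`. C2-C9 rises to a double bond, C8-C3 rises to a double bond, and C9-C8 drops to a single bond. The diene `[CH2:3]=[C:8](/[CH:9]=[CH:2]\C)C(C)(C)C` keeps the tert-butyl group on C8 and the methyl group on C2.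

How high should the climb be? The forecaster reasoned that the two carbon-sulfur bonds would break in one concerted step. The forecaster expected the tert-butyl group on C8 to lower the barrier a little, since opening the ring should relieve tension there. The forecaster thought that the methyl group on C2 would make C2-S6 a weaker bond. For the whole step, the forecaster reasoned that conjugation in the diene and the strong double bonds of free sulfur dioxide would roughly balance the loss of two carbon-sulfur bonds. The tert-butyl group should also destabilise the diene next to the methyl-bearing carbon, and the step should therefore be slightly endothermic in electronic energy.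

For the energies that follow, barriers are counted from the reactant at its lowest located minimum; unless something else is named they are given in electronic energy, in the gas phase, at ωB97M-V/def2-TZVP//B3LYP-D3(BJ)/def2-SVP. Reaching the saddle point costs a 40.1 kcal/mol barrier in electronic energy above the reactant at its lowest located minimum at ωB97M-V/def2-TZVP//B3LYP-D3(BJ)/def2-SVP in the gas phase. As to the climb, the blind forecast of 36.0 kcal/mol for the barrier in electronic energy above the reactant at its lowest located minimum at ωB97M-V/def2-TZVP//B3LYP-D3(BJ)/def2-SVP in the gas phase lies 4.1 kcal/mol under the calculated value. Other levels can be applied to the same structures. Keeping the structures of the saddle point and of the minima on both sides as B3LYP-D3(BJ)/def2-SVP gave them, the barrier in electronic energy above the reactant at its lowest located minimum in the gas phase is 24.4 kcal/mol at B3LYP-D3(BJ)/def2-SVP, 35.6 kcal/mol at ωB97X-D/6-311+G(d,p), 34.3 kcal/mol at ωB97X-D/def2-SVP and 40.1 kcal/mol at ωB97M-V/def2-TZVP. Each shift can be read against the level that supplied the geometries. Set against B3LYP-D3(BJ)/def2-SVP, ωB97X-D/6-311+G(d,p)//B3LYP-D3(BJ)/def2-SVP raises the barrier, counted from the reactant at its lowest located minimum, by 11.2 kcal/mol, both in electronic energy in the gas phase. Likewise, set against B3LYP-D3(BJ)/def2-SVP, ωB97X-D/def2-SVP//B3LYP-D3(BJ)/def2-SVP raises the barrier, counted from the reactant at its lowest located minimum, by 9.9 kcal/mol, both in electronic energy in the gas phase.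

What remains is where the step leads. The path ends with a reaction energy of 17.3 kcal/mol in electronic energy between the minima at the two ends of the path at ωB97M-V/def2-TZVP//B3LYP-D3(BJ)/def2-SVP in the gas phase. The path also shows a reaction energy of 5.1 kcal/mol in electronic energy between the minima at the two ends of the path at B3LYP-D3(BJ)/def2-SVP in the gas phase. The separated products come with a reaction energy of 22.5 kcal/mol in electronic energy between the separate, relaxed molecules of the two sides at ωB97M-V/def2-TZVP//B3LYP-D3(BJ)/def2-SVP in the gas phase. The blind forecast of 8.0 kcal/mol for the reaction energy in electronic energy between the separate, relaxed molecules of the two sides at ωB97M-V/def2-TZVP//B3LYP-D3(BJ)/def2-SVP in the gas phase lies 14.5 kcal/mol under the calculated value.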